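`O=[C:5]=[CH:8]Br.COc1ccccc1[CH:1]=[O:7]>>COc1ccccc1[C@H:1]1[C@@H:8](Br)[C:5](=O)[O:7]1`

`C[CH:8]=[C:5]=O.COc1ccccc1[CH:1]=[O:7]>>COc1ccccc1[C@@H:1]1[C@H:8](C)[C:5](=O)[O:7]1`

The pair shown is made of two reactions of a single class: each time, from left to right as drawn, a [2+2] cycloaddition of a ketene with a carbonyl compound to a beta-lactone.

The single change between the two reactions is the group on C8: a bromine atom in the bromo member, a methyl group in the methyl member. On the left-hand side of each member stand two molecules, a ketene and an aromatic aldehyde. The ketene contributes C8 and C5, and the aldehyde, whose benzene ring carries a methoxy group ortho to the aldehyde carbon, contributes C1 and O7. On the right-hand side of each member stands one molecule, a beta-lactone with a four-membered ring. Two bonds form, C8-C1 and C5-O7, and neither has a counterpart on the left-hand side. C8-C5 is a double bond in the ketene and drops to a single bond in the lactone. C1-O7 is the double bond of the aldehyde and drops to a single bond in the lactone. The changed group stands directly on C8, one of the atoms whose bonds change: on the left-hand side on the terminal carbon of the ketene, on the right-hand side on the ring carbon between C1 and C5.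

The reaction energies compared are electronic ones, for the gas phase; which member has the lower, that is the more negative, reaction energy is said only for differences above 1.0 kcal/mol; either member's reaction energy is a difference between the separate, relaxed molecules of the two sides: right-hand side less left-hand side; structures are not part of the comparison: reactants and products are those optimised at B3LYP-D3(BJ)/def2-SVP for both levels. At B3LYP/def2-SVP the bromo member shows a reaction energy of -26.2 kcal/mol, the methyl member one of -25.2 kcal/mol, 1.0 kcal/mol from each other: no lower member is named. At B3LYP-D3(BJ)/def2-SVP, -33.6 kcal/mol is computed as the reaction energy of the bromo member, -31.9 kcal/mol as that of the methyl member; the bromo member's reaction energy is the lower of the two, by 1.7 kcal/mol. On paper, the methyl member's reaction forwards and the bromo member's backwards add up to an exchange, whose energy is the methyl member's reaction energy less the bromo member's. The bromo member's reaction energy shifts by -7.4 kcal/mol between B3LYP/def2-SVP and B3LYP-D3(BJ)/def2-SVP; the methyl member's shifts by -6.7 kcal/mol; the difference between the two changes by 0.7 kcal/mol, from +1.0 kcal/mol to +1.7 kcal/mol. In this class, where 461 pairs of 357 reactions are counted, 0.9 kcal/mol is the median size of a difference's change, 5.4 kcal/mol that of a reaction energy's shift; in eight pairs out of ten the change is 1.5 kcal/mol or less; for the 396 pairs that can be ranked at B3LYP/def2-SVP, the ranking at B3LYP-D3(BJ)/def2-SVP is the same in 379, reversed in none and too close to call in 17; this pair was itself counted for the class. If a further pair from the class is to be judged, the difference at B3LYP/def2-SVP serves as the estimate at B3LYP-D3(BJ)/def2-SVP, to within 1.5 kcal/mol eight times out of ten; of the 396 ranked pairs the ranking survives in 379; for a single reaction energy the median shift is 5.4 kcal/mol: at least twice a difference's 0.9 kcal/mol; what is measured is the change of level, not the error of either level. For this pair the rule is off by 0.7 kcal/mol, a miss within the 1.5 kcal/mol that covers eight pairs in ten; the call is too close at B3LYP/def2-SVP; at B3LYP-D3(BJ)/def2-SVP the lower reaction energy belongs to the bromo member.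

How often such an estimate holds was counted on some computed cases of the class; for further cases it may hold less often.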